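Bonds to make and break in `[CH2:5]=[N+:6]=[N-:9].CN(Cc1ccccc1)[C:2]#[N:7]>>CN(Cc1ccccc1)[C:2]1=[N:7][N:9]=[N:6][CH2:5]1`: C5-C2 and N9-N7 are the new ones on the product side. As drawn, from left to right, this step is a 1,3-dipolar cycloaddition of a diazo compound to a nitrile.

Left side, two molecules. One is the diazo compound, three heavy atoms in a row: the methylene end C5 with its two hydrogens, then N6 with a formal plus charge, then N9 with a formal minus charge. The other is `CN([C:2]#[N:7])Cc1ccccc1`, a cyano group on an amine nitrogen: C2 is the cyano carbon, N7 the cyano nitrogen, and the amine nitrogen carries a methyl group and a benzyl group. Right side, one neutral molecule, `CN(Cc1ccccc1)[C:2]1=[N:7][N:9]=[N:6][CH2:5]1`, with a five-membered ring running C2, N7, N9, N6, C5 and back to C2. No connection between two atoms is gone. C5-N6 drops to a single bond. C2-N7 is triple on the left and double on the right. The formal charges on N6 and N9 are absent from the product. At the reacting atoms, C2 bears the amine nitrogen as its one substituent, C5 bears just its two hydrogens, and N7 and N9 bear neither hydrogen nor substituent.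

The energies are electronic, in the gas phase; one set of geometries, optimised at B3LYP-D3(BJ)/def2-SVP, serves both levels; each reaction energy is taken between the separate, relaxed molecules of the two sides. This step's reaction energy is -25.3 kcal/mol at B3LYP-D3(BJ)/def2-SVP and -20.5 kcal/mol at B3LYP-D3(BJ)/def2-TZVP; the shift is +4.8 kcal/mol. Within the class, over 63 counted steps, the shift has a median of +4.6 kcal/mol, eight of ten from +3.6 kcal/mol to +6.5 kcal/mol; this step is among those counted and lies inside that span. For a further step of this class, add 4.6 kcal/mol to the value at B3LYP-D3(BJ)/def2-SVP, and the result estimates that step's reaction energy at B3LYP-D3(BJ)/def2-TZVP, usually to within 1.9 kcal/mol, that span's farthest reach from its median; what the margin covers is the shift's spread among the counted steps, not the error of either level. Worked on this step, -25.3 kcal/mol plus 4.6 kcal/mol makes -20.7 kcal/mol; the value computed at B3LYP-D3(BJ)/def2-TZVP is -20.5 kcal/mol, a gap of 0.2 kcal/mol, inside the margin.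

How often such an estimate holds was counted on some computed cases of the class; for further cases it may hold less often.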